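`COC(=O)[c:5]1nc[cH:9][n:7][n:2]1.c1cncc([C:3]#[CH:1])c1`

Which groups sit at the reacting atoms? In the reaction as drawn, the ester group stands on C5 and a pyridine ring on C3, while C9 and C1 each carry one hydrogen: `COC(=O)[c:5]1nc[cH:9][n:7][n:2]1.c1cncc([C:3]#[CH:1])c1>>COC(=O)[c:5]1nc[cH:9][cH:1][c:3]1-c1cccnc1.[N:7]#[N:2]`.

The step drawn here, read from left to right, is a Diels-Alder reaction of a triazine or pyridazine with an alkyne in which dinitrogen leaves in the same kinetic step. From the saddle point the path followed at this level leads down to the aromatic ring and dinitrogen and passes the bicyclic adduct's geometry without stopping at a minimum.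

What are the two molecules on the left? `COC(=O)[c:5]1nc[cH:9][n:7][n:2]1` is a triazine, a six-membered ring of three carbons and three nitrogens, with N2 and N7 as neighbours. C5 lies between N2 and the ring's unlabelled nitrogen, and C9 is bonded to N7 and to the ring's unlabelled carbon. The ester is a methyl ester, joined to C5 through its carbonyl carbon. `[CH:1]#[C:3]c1cccnc1` is an alkyne in which C3 and C1 share a triple bond, with C1 at the open end of the chain. The pyridine ring is attached to C3 through a ring carbon one atom removed from the ring nitrogen.

What stands on the right? One product is dinitrogen, made of N2 and N7 alone. The other is a bipyridine: a new pyridine ring is built from C5, C3, C1, C9 and the unlabelled carbon and nitrogen of the triazine, and a single bond joins it to the pyridine ring of the alkyne.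

Which bonds are new, and which are gone? C5-C3 and C9-C1 are new bonds. C5-N2 and N7-C9 are lost. N2-N7 is a ring bond on the left and the triple bond of dinitrogen on the right. C3-C1 is a ring bond of the new pyridine.

One set of geometries, optimised at B3LYP-D3(BJ)/def2-SVP, serves both levels; by reaction energy is meant the difference between the separate, relaxed molecules of the two sides; the energies are electronic, in the gas phase. For this step the calculation gives a reaction energy of -99.8 kcal/mol at B3LYP-D3(BJ)/def2-SVP and of -102.7 kcal/mol at ωB97M-V/def2-TZVP, a shift of -2.9 kcal/mol. For this class (156 counted steps), the same change of level shifts the reaction energy by -2.1 kcal/mol in the median, by -3.2 kcal/mol to -1.1 kcal/mol in eight of ten; this step is among those counted and lies inside that span. On a further step of the class, the estimate of the reaction energy at ωB97M-V/def2-TZVP is the value at B3LYP-D3(BJ)/def2-SVP less 2.1 kcal/mol, allowing 1.1 kcal/mol, as far as that span reaches from the median; the margin is on the shift between the two levels alone, not on how accurate either level is. Applied to this step, the rule turns -99.8 kcal/mol into -101.9 kcal/mol (less 2.1 kcal/mol); at ωB97M-V/def2-TZVP the calculation gives -102.7 kcal/mol, 0.8 kcal/mol away, inside the margin.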